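A: The forecaster thought at once of a ring closure on seeing `Clc1ccc(/[C:4](=[CH:2]/[CH:5]=[CH2:1])[CH:6]=[CH2:7])cc1` beside `Clc1ccc([C:4]2=[CH:6][CH2:7][CH2:1][CH:5]=[CH:2]2)cc1`. The two methylene ends C1 and C7 stand at the far ends of a chain of six carbons, and in the product they are joined.

B: Let me read the drawing for myself. C1-C7 forms. C5-C2 and C4-C6 each rise to a double bond. C1-C5, C2-C4 and C6-C7 each drop to a single bond. The chlorophenyl group stands on C4, and the chlorine sits at the other end of that aryl ring. What did the forecaster make of the aryl group?

A: The forecaster reasoned that a group on C4 would take no direct part in the new bond. It thought that the chlorine would count for next to nothing at such a distance. The barrier was therefore expected to lie near that of the unsubstituted triene.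

B: And what was that barrier supposed to consist of?

A: The forecaster pictured the triene coiling up until its two ends could meet, and it expected this coiling to cost energy. It reasoned further that conjugation would be partly given up as the ends bend toward each other. The forecaster assumed that the starting minimum would be an extended chain, so that the cost of coiling should be counted into the barrier.

B: What about the geometry at the top?

A: The forecaster expected the new bond to be somewhere between a mere contact and a finished single bond. It thought that the alternation of the double bonds would be only partway shifted there, and it concluded that the transition state should be central.

B: Then let us go through the calculation, geometry before energy. How long is the new bond at the saddle point?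

A: The optimised saddle point has C1-C7 at 2.26 Å at the transition state, and the vibrational analysis finds a single imaginary frequency of 577i cm-1. On that distance, the blind forecast of 2.15 Å for C1-C7 at the transition state was 0.11 Å too short, which counts as a hit. For reference, the closed ring has C1-C7 at 1.53 Å at the product end of the path.

B: A distance alone says nothing about the other five bonds. What do the bond orders look like?

A: A word on definitions: by bond order is meant the Wiberg bond order in the IAO basis, by charge the IAO charge, at B3LYP-D3(BJ)/def2-SVP. The saddle point shows C1-C7 with a bond order of 0.42 at the transition state. The two bonds drawn single in the triene appear as C5-C2 with a bond order of 1.44 and C4-C6 with a bond order of 1.37. The three bonds drawn double in the triene appear as C1-C5 with a bond order of 1.48, C2-C4 with a bond order of 1.38 and C6-C7 with a bond order of 1.49.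

B: How far along is the new bond, then, on its own scale?

A: In the calculation, C1-C7 stands at 41% of its change in bond order, and the path has a single stage. The blind forecast that the transition state would be central holds: the saddle point is central.

B: Do the two ends pick up any charge on the way?

A: At the outset the calculation has C1 with a charge of -0.27 e at the reactant end of the path and C7 with a charge of -0.27 e. At the top it has C1 with a charge of -0.27 e at the transition state and C7 with a charge of -0.26 e.

B: Does a surrounding medium do anything to the climb?

A: Two models were tried for the polar case. With one, going from the gas phase to a conductor-like polarizable continuum model of acetonitrile at B3LYP-D3(BJ)/def2-SVP, in electronic energy, moves the barrier, counted from the reactant at its lowest located minimum, by 0.1 kcal/mol, which counts as about the same. With the other, going from the gas phase to the SMD (solvation model based on density) continuum model of acetonitrile at B3LYP-D3(BJ)/def2-SVP, in electronic energy, moves the barrier, counted from the reactant at its lowest located minimum, by 0.9 kcal/mol, which counts as about the same.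

B: Now the energies proper. Under which convention?

A: For everything that comes now, the level is ωB97M-V/def2-TZVP//B3LYP-D3(BJ)/def2-SVP in the gas phase and the energies are given in free energy (harmonic, 1 M), unless something else is named; a barrier is counted from the minimum at the reactant end of the path. The closure comes out with a reaction energy of -22.8 kcal/mol in free energy (harmonic, 1 M) between the minima at the two ends of the path at ωB97M-V/def2-TZVP//B3LYP-D3(BJ)/def2-SVP in the gas phase.

B: And how high is the climb?

A: The computed path has a barrier of 24.7 kcal/mol in free energy (harmonic, 1 M) above the minimum at the reactant end of the path at ωB97M-V/def2-TZVP//B3LYP-D3(BJ)/def2-SVP in the gas phase. Against that figure, the blind forecast of 31.0 kcal/mol for the barrier in free energy (harmonic, 1 M) above the minimum at the reactant end of the path at ωB97M-V/def2-TZVP//B3LYP-D3(BJ)/def2-SVP in the gas phase was 6.3 kcal/mol too high.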